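`CCC[CH2:7][c:4]1[n:9][o:6][c:2](=O)[o:3]1`

A butyl chain is bonded through its methylene carbon C7 to ring atom C4, and a carbonyl oxygen outside the ring is bonded to ring atom C2, in the reaction `CCC[CH2:7][c:4]1[n:9][o:6][c:2](=O)[o:3]1>>CCC[CH2:7][N:9]=[C:4]=[O:3].O=[C:2]=[O:6]`. The step drawn here, read from left to right, is a loss of carbon dioxide from a dioxazolone to an isocyanate (the Lossen type). The reactant `CCC[CH2:7][c:4]1[n:9][o:6][c:2](=O)[o:3]1` is a five-membered ring of two carbons, one nitrogen and two oxygens. From C4 the ring runs through N9, O6, C2 and O3 and closes on C4, with N9 and O6 directly bonded and O3 between the two ring carbons. C7 carries two hydrogens and three further carbons of the chain; N9, O6 and O3 carry no substituent. The product side holds two separate molecules. One is butyl isocyanate `CCC[CH2:7][N:9]=[C:4]=[O:3]`, in which the chain is bonded to N9, N9 to C4 and C4 to O3. The other is carbon dioxide `O=[C:2]=[O:6]`, made of C2, O6 and the carbonyl oxygen. C7 passes from C4 to N9: C7-N9 forms and C7-C4 breaks. N9-O6 and C2-O3 break, and the ring is gone. C4-O3 rises to a double bond, and O6-C2 rises to a double bond. The two levels differ in how the energy is computed, not in the structures: the geometries are those of B3LYP-D3(BJ)/def2-SVP; reaction energies are differences between the separate, relaxed molecules of the two sides; the energies are electronic, in the gas phase. At B3LYP-D3(BJ)/def2-SVP this step's reaction energy is -38.8 kcal/mol; at ωB97M-V/def2-TZVP it is -35.4 kcal/mol, a shift of +3.4 kcal/mol. Within the class, over 256 counted steps, the same change of level shifts the reaction energy by +3.1 kcal/mol in the median, by +2.8 kcal/mol to +3.5 kcal/mol in eight of ten; among those counted, this step lies inside that span. As to a further step of the class, the class's rule gives that step's reaction energy at ωB97M-V/def2-TZVP as the one at B3LYP-D3(BJ)/def2-SVP plus 3.1 kcal/mol, with a margin of 0.4 kcal/mol (how far that span reaches from its median); the margin tells how well the one level can stand in for the other in this class, not how accurate either is. Applied to this step, the rule turns -38.8 kcal/mol into -35.7 kcal/mol (plus 3.1 kcal/mol); at ωB97M-V/def2-TZVP the calculation gives -35.4 kcal/mol, a gap of 0.3 kcal/mol, inside the margin.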